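The bonds to be made in `C[N+:6](=[CH2:7])[N-:8]C(=O)C(F)(F)F.C/[CH:4]=[CH:3]/CO>>C[N:6]1[CH2:7][C@H:3](CO)[C@@H:4](C)[N:8]1C(=O)C(F)(F)F` are C7-C3 and N8-C4. Two bonds form, and each of them joins one molecule to the other. C7-N6 drops to a single bond, and C3-C4 drops to a single bond; both pairs of atoms stay bonded in the product as drawn.

The step drawn here, read from left to right, is a 1,3-dipolar cycloaddition of an azomethine imine to an alkene.

Take the first partner atom by atom, `C[N+:6](=[CH2:7])[N-:8]C(=O)C(F)(F)F`. N6 is drawn with a plus sign; it carries a methyl group, a double bond to the methylene carbon C7 and a single bond to N8. N8 is drawn with a minus sign and carries the trifluoroacetyl group. In the second partner, `C/[CH:4]=[CH:3]/CO`, C3 bears the hydroxymethyl group and C4 bears a methyl group, and these two groups stand trans across the double bond as drawn.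

The drawing fixes the pairing of the atoms: the methylene carbon C7 meets C3, the carbon with the hydroxymethyl group, and N8 meets C4, the carbon with the methyl group. The product, `C[N:6]1[CH2:7][C@H:3](CO)[C@@H:4](C)[N:8]1C(=O)C(F)(F)F`, holds a five-membered ring with two neighbouring nitrogen atoms. N6 and N8 have lost their signs there, and C3 and C4 are drawn as stereocentres. In the drawing, the bonds to the methyl group on N6, to the hydroxymethyl group and to the trifluoroacetyl group stay as they are. The transition state on this path has the endo shape.

Unless something else is named, barriers are counted from the complex of the two partners and given in electronic energy, in the gas phase, at B3LYP-D3(BJ)/def2-SVP. Bond orders are Wiberg bond orders in the IAO basis. Along the path the bonds change in one stage.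

Where does the transition state lie? The transition state comes at 42% of the stretch of the path in which the bonds change.

The atoms to look at there are C7 facing C3 and N8 facing C4: the point at 42% of the stretch of the path in which the bonds change has an electronic energy at B3LYP-D3(BJ)/def2-SVP in the gas phase of 13.2 kcal/mol above the complex of the two partners, with 2.17 Å for C7-C3 (bond order 0.37), 2.33 Å for N8-C4 (0.25).

How high is the barrier? The calculation gives a barrier of 13.2 kcal/mol above the complex of the two partners, in electronic energy at B3LYP-D3(BJ)/def2-SVP in the gas phase. Beside it stands a barrier of 17.0 kcal/mol above the complex of the two partners, in electronic energy at ωB97M-V/def2-TZVP//B3LYP-D3(BJ)/def2-SVP in the gas phase.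

How far have the bond changes come at the transition state? Judged by how far the bond changes have come at the transition state, 32% on average (under 40% early, over 60% late), the transition state is early; the per cent of the stretch says where it lies on the way, which is another measure.

Look again at the same pairs, C7 with C3 and N8 with C4: the point at 98% of the stretch of the path in which the bonds change has an electronic energy at B3LYP-D3(BJ)/def2-SVP in the gas phase of 20.9 kcal/mol below the complex of the two partners, with 1.56 Å for C7-C3 (bond order 0.96), 1.67 Å for N8-C4 (0.85).

At 98% of that stretch the path is not yet at its end: the energy there lies 12.4 kcal/mol above the minimum at the product end of the path. The step as a whole has a reaction energy of -33.3 kcal/mol between the minima at the two ends of the path, in electronic energy at B3LYP-D3(BJ)/def2-SVP in the gas phase.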